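`C1CC([c:5]2[n:4][n:2][cH:10][n:9][n:6]2)C1.C[CH:11]=[CH2:3]`

I have to make two bonds, C10-C11 and C5-C3, and no bond breaks outright. Here is the reaction as drawn: `C1CC([c:5]2[n:4][n:2][cH:10][n:9][n:6]2)C1.C[CH:11]=[CH2:3]>>C[C@@H:11]1[C@H:10]2[N:2]=[N:4][C@:5](C3CCC3)([N:6]=[N:9]2)[CH2:3]1`. As drawn, from left to right, this step is a Diels-Alder reaction of an azine with an alkene or allene.

I start with the ring in `[cH:10]1[n:2][n:4][c:5](C2CCC2)[n:6][n:9]1`, which has six ring atoms. C5 carries the cyclobutyl group. C10 carries a hydrogen. C5 is joined to N4 and N6. C10 is joined to N2 and N9. So C5 and C10 stand opposite each other in the ring, with two nitrogens on each side. Now `[CH2:3]=[CH:11]C`. C11 carries the methyl group. C3 is the methylene end. The pairing is fixed by the drawing: C10 goes to C11, and C5 goes to C3. That bridges C5 and C10 through C3 and C11.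

The rest of the bookkeeping I do bond by bond. C11-C3 drops to a single bond. N2-N4 rises to a double bond. N9-N6 rises to a double bond. C10-N2, C10-N9, N4-C5 and N6-C5 each drop to a single bond. The cyclobutyl group stays on C5 and the methyl group stays on C11. That settles the connections. The drawing leaves the heights and the timing open, so I fix my terms. The level is B3LYP-D3(BJ)/def2-SVP in the gas phase, the energies are given in electronic energy and a barrier is counted from the complex of the two partners, unless something else is named. The bond orders are of Wiberg's kind, in the IAO basis.

I look at C10-C11 and C5-C3 on the climb. At 49% of the stretch of the path in which the bonds change, the electronic energy at B3LYP-D3(BJ)/def2-SVP in the gas phase is 15.1 kcal/mol above the complex of the two partners, with C10-C11 at 2.20 Å (bond order 0.30), C5-C3 at 2.17 Å (0.33).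

Where does the transition state lie? The transition state comes at 53% of the stretch of the path in which the bonds change.

How high is it? In the calculation the climb comes out as a barrier of 15.2 kcal/mol in electronic energy above the complex of the two partners at B3LYP-D3(BJ)/def2-SVP in the gas phase. Beside it stands a barrier of 17.3 kcal/mol in electronic energy above the complex of the two partners at ωB97M-V/def2-TZVP//B3LYP-D3(BJ)/def2-SVP in the gas phase.

How far have the forming bonds come at that point? At the transition state the two forming bonds stand, on average, at 39% of their change in bond order; under 40% counts as early and over 60% as late, so it is early; the per cent of the stretch measures something else, the place on the way.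

Which of C5-C3 and C10-C11 has come further there? At the transition state, C5-C3 and C10-C11 are about equally far along.

And along the whole path, do they change together or one after the other? Along the path C5-C3 and C10-C11 change together.

Now I turn to C10-C11 and C5-C3 once more, beyond the transition state. At 74% of the stretch of the path in which the bonds change, the electronic energy at B3LYP-D3(BJ)/def2-SVP in the gas phase is 8.6 kcal/mol above the complex of the two partners, with C10-C11 at 1.94 Å (bond order 0.63), C5-C3 at 1.91 Å (0.66).

The path goes on beyond the point at 74% of that stretch: the energy there is still 25.2 kcal/mol above the minimum at the product end of the path. The calculation gives a reaction energy that comes to -16.6 kcal/mol in electronic energy between the minima at the two ends of the path at B3LYP-D3(BJ)/def2-SVP in the gas phase.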